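Look first at what sits on the reacting atoms in `Clc1ccc([N:8]=[N+:2]=[N-:3])cc1.C[C:9]#[C:5]C(F)(F)F>>C[c:9]1[n:3][n:2][n:8](-c2ccc(Cl)cc2)[c:5]1C(F)(F)F`. In the azide, N8 carries the ring with the chlorine atom, N2 stands in the middle and N3 is the open end of the chain. In the alkyne, C9 carries a methyl group and C5 carries a trifluoromethyl group. The new bonds are N8-C5 and N3-C9, and both form in the same step. The product `Cc1nnn(-c2ccc(Cl)cc2)c1C(F)(F)F` holds a five-membered ring with three nitrogen atoms in a row.

As drawn, from left to right, this step is a 1,3-dipolar cycloaddition of an azide to an alkyne.

How high should the barrier be? The forecaster reasoned that the trifluoromethyl group would lower the empty orbitals of the triple bond. It judged the alkyne an activated partner. It reasoned that substitution at both alkyne carbons would offset part of this help. The forecaster expected the trifluoromethyl group and the aryl ring to raise the barrier somewhat. And how far downhill should the step go? The forecaster expected a large release of energy because two sigma bonds would replace two weaker pi bonds.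

Now the calculation takes over, and one convention needs fixing. For all that comes next, unless the sentence names something else, read every energy as electronic energy at ωB97M-V/def2-TZVP on geometries from B3LYP-D3(BJ)/def2-SVP in the gas phase and every barrier as measured from the separated molecules. The saddle point stands at a barrier that comes to 18.6 kcal/mol in electronic energy above the separated molecules at ωB97M-V/def2-TZVP//B3LYP-D3(BJ)/def2-SVP in the gas phase.

The blind forecast of 22.0 kcal/mol for the barrier in electronic energy above the separated molecules at ωB97M-V/def2-TZVP//B3LYP-D3(BJ)/def2-SVP in the gas phase turned out 3.4 kcal/mol too high.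

What happens to that figure when the kind of energy changes? With zero-point energy the step has a barrier that comes to 19.3 kcal/mol in electronic energy with zero-point energy above the separated molecules at ωB97M-V/def2-TZVP//B3LYP-D3(BJ)/def2-SVP in the gas phase. Enthalpy gives a barrier that comes to 18.9 kcal/mol in enthalpy above the separated molecules at ωB97M-V/def2-TZVP//B3LYP-D3(BJ)/def2-SVP in the gas phase.

Free energy is the next question. The harmonic treatment gives a barrier that comes to 33.0 kcal/mol in free energy (harmonic, 1 atm) above the separated molecules at ωB97M-V/def2-TZVP//B3LYP-D3(BJ)/def2-SVP in the gas phase. The treatment of low modes after Grimme gives a barrier that comes to 33.4 kcal/mol in free energy (low modes after Grimme, 1 atm) above the separated molecules at ωB97M-V/def2-TZVP//B3LYP-D3(BJ)/def2-SVP in the gas phase.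

For a dissolved species, the standard state is the fixed reference concentration at which its free energy is counted. On the molar standard state, the harmonic treatment gives a barrier that comes to 31.1 kcal/mol in free energy (harmonic, 1 M) above the separated molecules at ωB97M-V/def2-TZVP//B3LYP-D3(BJ)/def2-SVP in the gas phase. The same standard state with the Grimme treatment gives a barrier that comes to 31.5 kcal/mol in free energy (low modes after Grimme, 1 M) above the separated molecules at ωB97M-V/def2-TZVP//B3LYP-D3(BJ)/def2-SVP in the gas phase.

What does the method do, with the structures left as they are? Keeping the structures of the saddle point and of the minima on both sides as B3LYP-D3(BJ)/def2-SVP gave them, the barrier in electronic energy above the separated molecules in the gas phase is 12.2 kcal/mol at B3LYP-D3(BJ)/def2-SVP, 17.1 kcal/mol at B3LYP-D3(BJ)/def2-TZVP, 12.6 kcal/mol at PBE0-D3(BJ)/def2-SVP and 18.6 kcal/mol at ωB97M-V/def2-TZVP. Taking the basis set first, from B3LYP-D3(BJ)/def2-SVP to B3LYP-D3(BJ)/def2-TZVP//B3LYP-D3(BJ)/def2-SVP the barrier, counted from the separated molecules, rises by 4.9 kcal/mol; both barriers are in electronic energy in the gas phase. Turning to the functional, from B3LYP-D3(BJ)/def2-SVP to PBE0-D3(BJ)/def2-SVP//B3LYP-D3(BJ)/def2-SVP the barrier, counted from the separated molecules, moves by 0.4 kcal/mol: the two values count as about the same; both barriers are in electronic energy in the gas phase.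

What does a surrounding medium do? For one solvent, at B3LYP-D3(BJ)/def2-SVP, in electronic energy, a conductor-like polarizable continuum model of acetonitrile in place of the gas phase raises the barrier, counted from the separated molecules, by 2.3 kcal/mol. With a second model of that solvent, at B3LYP-D3(BJ)/def2-SVP, in electronic energy, the SMD (solvation model based on density) continuum model of acetonitrile in place of the gas phase raises the barrier, counted from the separated molecules, by 1.5 kcal/mol. For the other solvent, at B3LYP-D3(BJ)/def2-SVP, in electronic energy, a conductor-like polarizable continuum model of toluene in place of the gas phase raises the barrier, counted from the separated molecules, by 1.3 kcal/mol. Its second model completes the set: at B3LYP-D3(BJ)/def2-SVP, in electronic energy, the SMD (solvation model based on density) continuum model of toluene in place of the gas phase moves the barrier, counted from the separated molecules, by 0.5 kcal/mol: the two values count as about the same.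

Where does the step lead? The two sides differ by a reaction energy that comes to -70.6 kcal/mol in electronic energy between the separate, relaxed molecules of the two sides at ωB97M-V/def2-TZVP//B3LYP-D3(BJ)/def2-SVP in the gas phase.

The blind forecast of -52.0 kcal/mol for the reaction energy in electronic energy between the separate, relaxed molecules of the two sides at ωB97M-V/def2-TZVP//B3LYP-D3(BJ)/def2-SVP in the gas phase turned out 18.6 kcal/mol too high.

The path has a reaction energy that comes to -66.7 kcal/mol in electronic energy between the minima at the two ends of the path at ωB97M-V/def2-TZVP//B3LYP-D3(BJ)/def2-SVP in the gas phase.

Its ends also show a reaction energy that comes to -64.1 kcal/mol in electronic energy between the minima at the two ends of the path at B3LYP-D3(BJ)/def2-SVP in the gas phase.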